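I start with the drawing: `F[B-:5](F)([CH2:4][CH:3]=[CH2:8])[N+:7](CC1CC1)=[CH2:9]>>F[B:5](F)[N:7](CC1CC1)[CH2:9][CH2:8][CH:3]=[CH2:4]`. B5 carries two fluorines, the allyl chain through C4, and N7. It bears the formal minus charge. N7 bears the formal plus charge, and it carries a cyclopropylmethyl group and a double bond to the methylene carbon C9. Along the allyl chain, C4 is joined to C3, and C3 is double-bonded to the terminal carbon C8.

Now I compare the two sides of the arrow. On the right, C8 is bonded to C9, and C4 has left boron. So C8-C9 forms and C4-B5 breaks. C3-C4 rises to a double bond. C8-C3 drops to a single bond. N7-C9 drops to a single bond as well. The atoms C8, C9, N7, B5, C4 and C3 make a ring of six at the transition state, and its shape is a boat. The step drawn here, read from left to right, is a transfer of the allyl group from boron to the imine carbon within the adduct of an allylborane with an imine, over a ring of six, giving an aminoborane.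

That settles the bonds. Three questions stay open. How high is the barrier? From which starting point do I count it? What happens to the number when I keep the geometries and change the level?

I fix my terms now: the level is ωB97M-V/def2-TZVP//B3LYP-D3(BJ)/def2-SVP in the gas phase, the energies are given in electronic energy and a barrier is counted from the reactant at its lowest located minimum, unless something else is named. The calculation gives a barrier of 17.0 kcal/mol at ωB97M-V/def2-TZVP//B3LYP-D3(BJ)/def2-SVP in the gas phase, in electronic energy, above the reactant at its lowest located minimum.

Next, the starting point. The minimum at the reactant end of the path is a starting point of its own. Counting from there, I take a barrier of 15.0 kcal/mol at ωB97M-V/def2-TZVP//B3LYP-D3(BJ)/def2-SVP in the gas phase, in electronic energy, above the minimum at the reactant end of the path.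

Now the level. I leave the structures alone and look only at the energies. With the saddle point and the minima on both sides kept as optimised at B3LYP-D3(BJ)/def2-SVP, the barrier in electronic energy above the reactant at its lowest located minimum in the gas phase comes to 12.5 kcal/mol at B3LYP-D3(BJ)/def2-SVP, 16.1 kcal/mol at M06-2X/6-311+G(d,p), 14.6 kcal/mol at M06-2X/6-31G(d), 15.6 kcal/mol at ωB97X-D/def2-SVP and 17.0 kcal/mol at ωB97M-V/def2-TZVP.

I take the shifts one at a time, each against the geometry's own level. In electronic energy in the gas phase, the change from B3LYP-D3(BJ)/def2-SVP to M06-2X/6-31G(d)//B3LYP-D3(BJ)/def2-SVP raises the barrier, counted from the reactant at its lowest located minimum, by 2.1 kcal/mol. I move to the next one. In electronic energy in the gas phase, the change from B3LYP-D3(BJ)/def2-SVP to M06-2X/6-311+G(d,p)//B3LYP-D3(BJ)/def2-SVP raises the barrier, counted from the reactant at its lowest located minimum, by 3.6 kcal/mol. One more remains. In electronic energy in the gas phase, the change from B3LYP-D3(BJ)/def2-SVP to ωB97X-D/def2-SVP//B3LYP-D3(BJ)/def2-SVP raises the barrier, counted from the reactant at its lowest located minimum, by 3.1 kcal/mol.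

Last, I follow the path to its end, the aminoborane `C=CCCN(CC1CC1)B(F)F`. I note a -25.1 kcal/mol reaction energy at B3LYP-D3(BJ)/def2-SVP in the gas phase, in electronic energy, between the minima at the two ends of the path. I also note a -26.0 kcal/mol reaction energy at ωB97M-V/def2-TZVP//B3LYP-D3(BJ)/def2-SVP in the gas phase, in electronic energy, between the minima at the two ends of the path.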